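`COc1ccc([C:8](=[CH2:2])[CH2:6][O:1][C:3](SC)=[S:9])cc1>>COc1ccc([C:8]([CH2:2][S:9][C:3](SC)=[O:1])=[CH2:6])cc1`

`COC[C:8](=[CH2:2])[CH2:6][O:1][C:3](SC)=[S:9]>>COC[C:8]([CH2:2][S:9][C:3](SC)=[O:1])=[CH2:6]`

As drawn, from left to right, either reaction is a [3,3] rearrangement of an O-allylic thiono compound to the S-allylic thiolo compound, drawn as one step.

In the 4-methoxyphenyl member and the methoxymethyl member alike, the reacting atoms are the same six. C8 carries C2, a methylene end, through a double bond, and a second carbon, C6, through a single bond. C6 is bonded to O1 and O1 to C3, and C3 bears a double bond to the sulfur S9 and also a methylthio group. The new bond S9-C2 forms and O1-C6 breaks in the same step. In that step C3-O1 rises to a double bond, S9-C3 drops to a single bond, C6-C8 rises to a double bond and C8-C2 drops to a single bond. The one group that differs sits on C8. In the 4-methoxyphenyl member it is a benzene ring joined to C8 through one ring carbon, with a methoxy group on the ring carbon opposite. In the methoxymethyl member it is a methylene carbon joined to C8 and carrying a methoxy group. C8 belongs to neither S9-C2 nor O1-C6; it stands next to C2 and C6, the carbons of those two bonds. In each product, C3 is a carbonyl carbon bonded to O1, S9 and the methylthio group. S9 is bonded to C2, C2 to C8, and C6 is the new methylene end on C8.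

All barriers here come from one level, B3LYP-D3(BJ)/def2-SVP, in the gas phase; a gap is called only where it is larger than 1.0 kcal/mol; the geometries come from B3LYP-D3(BJ)/def2-SVP for both kinds of energy, the harmonic frequencies from the same level; a barrier means, for both members, the height above the reactant at its lowest located minimum; for the free energies every molecule counts as an ideal gas at 1 atm and 298.15 K. Each member's transition state is a chair; the boat paths are not compared here.

In electronic energy, the 4-methoxyphenyl member has a barrier of 26.1 kcal/mol and the methoxymethyl member one of 26.2 kcal/mol; the gap, 0.1 kcal/mol, is too close to call.

The 4-methoxyphenyl member's barrier stands at 25.0 kcal/mol and the methoxymethyl member's at 23.7 kcal/mol in free energy: the methoxymethyl member has the lower barrier, by 1.3 kcal/mol.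

The barriers move by -1.1 kcal/mol for the 4-methoxyphenyl member and by -2.5 kcal/mol for the methoxymethyl member between electronic energy and free energy: the gap (the methoxymethyl member's barrier less the 4-methoxyphenyl member's) goes from +0.1 kcal/mol to -1.3 kcal/mol and so moves by 1.4 kcal/mol.

Taking the counted pairs of the class together, 155 pairs of 135 reactions, a single barrier moves by a median of 0.8 kcal/mol, the gap of a pair by a median of 0.6 kcal/mol, signs left aside; eight of ten gaps stay within 1.1 kcal/mol; taken over the 83 pairs whose gap is called in electronic energy: the same order in free energy in 65, the other order in none, too close to call in 18; this pair is one of those counted.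

If a further pair of this class is in question, carry the gap over from electronic energy to free energy unchanged and allow 1.1 kcal/mol, which covers eight cases of ten; a barrier by itself moves by 0.8 kcal/mol in the median, more than a gap (0.6 kcal/mol) but less than twice as far; these numbers leave aside how near the harmonic treatment comes to the truth.

This pair's gap moves by 1.4 kcal/mol, beyond the allowance of 1.1 kcal/mol; too close to call in electronic energy, the pair's order is called in free energy: the methoxymethyl member has the lower barrier.

How often such an estimate holds was counted on some computed cases of the class; for further cases it may hold less often.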